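The forecaster had the drawn structures of both reactants and of the product, the list of bonds that change, the method and the medium. It had no geometry, no energy and no other computed figure. To fix the names, partner A is `[CH2:7]=[CH:9][C:3](=[CH2:5])OC(C)=O`, which bears C3, C5, C7 and C9, and partner B is `[CH2:2]=[CH:8][N+](=O)[O-]`, which bears C2 and C8.

What anyone can read off the drawings is this. In partner A the four carbons C5, C3, C9 and C7 make a chain with alternating double bonds, and the acetoxy group hangs on C3. In partner B the nitro group stands on C8, and C2 is the unsubstituted methylene end. In the product C5-C2 forms and C7-C8 forms, so a six-membered ring closes. C9-C3 rises to a double bond inside that ring. C7-C9 drops to a single bond, C3-C5 drops to a single bond, and C8-C2 drops to a single bond. In the ring the carbon with the nitro group and the carbon with the acetoxy group stand opposite each other.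

The forecaster reasoned that the oxygen on C3 pushes electron density onto the neighbouring chain end, C5. It reasoned that the nitro group pulls density out of the alkene, so that C2 should be the end that accepts electrons. C5 and C2 were therefore expected to come close at the saddle point. The forecaster argued that negative charge building on C8 could spread into the nitro group, so that C7-C8 should remain the longer contact of the pair. For the height of the climb, the forecaster thought that such a push-pull pairing would keep the cost down. With bond making carried by one short contact, the forecaster expected the saddle point to come early, and it pictured the alkene as still largely intact there.

Now to what the calculation has. The reacting atoms form a ring of six atoms at the saddle point, in the exo arrangement, and the path runs in one stage. The optimised structure shows C5-C2 at 2.11 Å at the transition state. On this contact, the forecast of 2.15 Å for C5-C2 came out 0.04 Å too long, which counts as a hit. The other new bond comes out as C7-C8 at 2.44 Å. The forecast of 2.55 Å for C7-C8 came out 0.11 Å too long, which counts as a hit. For scale, the finished ring has C5-C2 at 1.54 Å at the product end of the path and C7-C8 at 1.55 Å.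

Lengths say only so much about how much bonding is present, and a second yardstick helps; by bond order is meant the Wiberg bond order in the IAO basis, by charge the IAO charge, at B3LYP-D3(BJ)/def2-SVP. By that yardstick the bond order of C5-C2 at the transition state, 0.43, is larger than that of C7-C8, 0.25. The bonds that were already there can be read the same way: the calculation finds a C8-C2 bond order of 1.47 at the transition state, a C3-C5 bond order of 1.45 and a C7-C9 bond order of 1.60. The bond that becomes the ring double bond shows a C9-C3 bond order of 1.30. Electrons have moved between the two molecules as well, and partner A has given up 0.13 e of charge at the transition state. The frontier orbitals of the separate reactants can be set beside that: the gap from the HOMO of partner A to the LUMO of partner B at B3LYP-D3(BJ)/def2-SVP, 4.0 eV, is smaller than the gap from the HOMO of partner B to the LUMO of partner A at B3LYP-D3(BJ)/def2-SVP, 7.1 eV.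

How far along is the saddle point as a whole? Measured on the new bonds, on average the two forming bonds stand at 34% of their change in bond order at the transition state. As to where that places it on the path, the blind forecast that the transition state would be early holds: this is an early transition state.

That leaves the energies, and a word on bookkeeping comes before them: barriers are counted from the separated molecules; unless something else is named they are given in electronic energy, in the gas phase, at M06-2X/def2-TZVP//B3LYP-D3(BJ)/def2-SVP. The ring closure comes with a -51.4 kcal/mol reaction energy in electronic energy between the separate, relaxed molecules of the two sides at M06-2X/def2-TZVP//B3LYP-D3(BJ)/def2-SVP in the gas phase. The climb to the saddle point amounts to a barrier of 11.7 kcal/mol in electronic energy above the separated molecules at M06-2X/def2-TZVP//B3LYP-D3(BJ)/def2-SVP in the gas phase. Against that figure, the blind forecast of 14.0 kcal/mol for the barrier in electronic energy above the separated molecules at M06-2X/def2-TZVP//B3LYP-D3(BJ)/def2-SVP in the gas phase came out 2.3 kcal/mol too high.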